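In the reaction `COC(=O)[C:4]1=[CH:3][C@@H:5]2[C@@H](c3ncco3)C[C@H:9]1[O:6][C:2]2=O>>COC(=O)[C:4]1=[CH:9]C[C@H](c2ncco2)[CH:5]=[CH:3]1.O=[C:2]=[O:6]`, a methyl ester sits on C4, and an oxazole ring sits on the ring carbon next to C5, joined through the oxazole carbon that lies between its nitrogen and its oxygen. The step drawn here, read from left to right, is a retro-Diels-Alder loss of carbon dioxide from the bicyclic adduct of a 2-pyrone and an alkene. In the reactant, three bridges join the two bridgehead carbons, C5 and C9, each of which carries one hydrogen. One bridge is the alkene of C3 and C4, with C3 bound to C5, C4 bound to C9, and one hydrogen on C3. The second is the lactone, in which the carbonyl carbon C2 is bound to C5 and the ring oxygen O6 is bound to C9. The third is a saturated two-carbon bridge: the carbon with the oxazole is attached to C5, and a methylene group is attached to C9. Two bonds break, C5-C2 and C9-O6, and these are the two links that tie the lactone bridge to the bridgeheads. That bridge leaves as `O=[C:2]=[O:6]`, where O6-C2 rises to a double bond and C2 bears two doubly bound oxygens. C5-C3 rises to a double bond, C4-C9 rises to a double bond, and C3-C4 drops to a single bond. The product `COC(=O)[C:4]1=[CH:9]C[C@H](c2ncco2)[CH:5]=[CH:3]1` is a six-membered carbon ring holding two double bonds. In it, C9 bears one hydrogen and the methylene group beside its double bond to C4, while C5 bears one hydrogen and the oxazole-bearing carbon beside its double bond to C3. Geometries from B3LYP-D3(BJ)/def2-SVP; on them electronic energies in the gas phase, barriers from the reactant at its lowest located minimum. -0.6 kcal/mol: by so much this step's barrier moves from B3LYP/def2-SVP, 32.7 kcal/mol, to B3LYP-D3(BJ)/def2-SVP, 32.1 kcal/mol. The 244 steps of its class computed alike show -0.3 kcal/mol in the median for that change, eight of ten between -0.7 kcal/mol and +0.2 kcal/mol: this step lies inside that span. The class's median move is small, -0.3 kcal/mol, so it is the allowance that counts; the barrier at B3LYP-D3(BJ)/def2-SVP of a next step computed alike is estimated by its barrier at B3LYP/def2-SVP with the class's median added, give or take 0.5 kcal/mol: the sum lay that near in eight of ten or more of the steps counted. This step's own barriers, 32.7 kcal/mol at B3LYP/def2-SVP and 32.1 kcal/mol at B3LYP-D3(BJ)/def2-SVP, differ by 0.6 kcal/mol; once the median is added the distance is 0.3 kcal/mol (the sum: 32.4 kcal/mol): within the allowance. This step belongs to the 244 steps counted.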